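Let us begin with what the forecaster could see: the drawn reaction, the bonds that change, and the question asked. What could it not see? Any number from the calculation. You start from the same place, so here is the reaction: `Fc1c(F)c(F)c([C@@H:7]([CH2:6][CH:8]=[CH2:4])[CH:3]=[CH2:5])c(F)c1F>>Fc1c(F)c(F)c(/[CH:7]=[CH:3]/[CH2:5][CH2:4][CH:8]=[CH2:6])c(F)c1F`.

The step drawn here, read from left to right, is a Cope rearrangement.

Read the left side with me. C7 carries the ring with five fluorine atoms, and it is joined to C6 and C3. C3 is doubly bonded to C5, and C8 is doubly bonded to C4. C6 is joined to C8. Now read across the arrow. C6-C7 breaks and C4-C5 forms. C8-C6 rises to a double bond, and so does C7-C3. C4-C8 drops to a single bond, and so does C3-C5. At the transition state the reacting atoms form a ring of six atoms, and the path in question is the boat: those six atoms lie roughly as in the boat form of cyclohexane, not as in its chair form.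

How high would the forecaster put the barrier? The forecaster reasoned from the unsubstituted hexadiene and its chair path. It reasoned that the aryl group on the breaking bond would bring that barrier down. It argued that the boat would cost extra because its two allyl fragments would be eclipsed. It expected that penalty to add back more than the aryl group took away.

What about the two partial bonds? The forecaster thought that a boat transition state should be looser than a chair one. It reasoned that the electron-poor ring could stabilize radical or anionic character at C7. It expected this to bias the geometry toward bond breaking. It pictured both partial bonds as long.

And where would the transition state lie along the path? The forecaster judged that bond breaking and bond forming would each stand about midway. It concluded that the transition state would be central.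

Now to the calculation. We need its terms first: here the level is ωB97M-V/def2-TZVP//B3LYP-D3(BJ)/def2-SVP in the gas phase, energies are told in electronic energy and a barrier is measured from the reactant at its lowest located minimum, save where something else is named. For the whole step, the calculation gives a -1.7 kcal/mol reaction energy in electronic energy between the reactant and the product, each at its lowest located minimum at ωB97M-V/def2-TZVP//B3LYP-D3(BJ)/def2-SVP in the gas phase. How high is the climb? The computed value is a 44.9 kcal/mol barrier in electronic energy above the reactant at its lowest located minimum at ωB97M-V/def2-TZVP//B3LYP-D3(BJ)/def2-SVP in the gas phase. The blind forecast of 37.0 kcal/mol for the barrier in electronic energy above the reactant at its lowest located minimum at ωB97M-V/def2-TZVP//B3LYP-D3(BJ)/def2-SVP in the gas phase was 7.9 kcal/mol too low.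

You can now look at the saddle point itself, which has a single imaginary frequency of 440i cm-1. Of the stretching of the two forming and breaking bonds in the imaginary mode, C4-C5 makes up 53%.

Take the new bond, and you find C4-C5 measuring 1.55 Å at the product end of the path and C4-C5 measuring 2.33 Å at the transition state. The forecast of 2.15 Å for C4-C5 was 0.18 Å too short.

For its partner, the calculation has C6-C7 measuring 1.56 Å at the reactant end of the path and C6-C7 measuring 2.28 Å at the transition state. The forecast of 2.25 Å for C6-C7 was 0.03 Å too short, which counts as a hit.

Now the look of the transition state. The charges are IAO charges and the bond orders are of Wiberg's kind, in the IAO basis, at B3LYP-D3(BJ)/def2-SVP. The two partial bonds come with a C4-C5 bond order of 0.33 at the transition state and a C6-C7 bond order of 0.35. Where the new double bonds appear, you read a C8-C6 bond order of 1.47 and a C7-C3 bond order of 1.39. Where the old double bonds stood, you read a C4-C8 bond order of 1.50 and a C3-C5 bond order of 1.54.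

Does anything interrupt the path? The path runs in one stage. What about the sequence of the two bonds? Along the path C6-C7 changes before C4-C5. The optimised structure has a synchronicity of 0.69 at the transition state. At the transition state, C4-C5 is less advanced than C6-C7. How far has each bond come? C4-C5 stands at 33% of its change in bond order at the transition state, and C6-C7 stands at 63% of its change in bond order. The forecaster had put each about midway, but bond forming falls short of that mark and bond breaking lies beyond it. On average the two forming and breaking bonds stand at 48% of their change in bond order. The blind forecast that the transition state would be central holds: the transition state is central.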